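Question: given the step `C[Si](C)(C)[N:8]=[N+:2]=[N-:1].CO[C:9]#[CH:4]>>CO[c:9]1[n:8]([Si](C)(C)C)[n:2][n:1][cH:4]1`, which bonds have to be made, which have to change, and what barrier does the calculation give for it?

As drawn, from left to right, this step is a 1,3-dipolar cycloaddition of an azide to an alkyne.

Two bonds have to be made, N8-C9 and N1-C4, and no bond has to break outright; three bonds change their order, N8-N2, N2-N1 and C9-C4. The azide is `C[Si](C)(C)[N:8]=[N+:2]=[N-:1]`, a chain of three nitrogen atoms. N8 is the end of the chain that carries the trimethylsilyl group, attached through silicon. N2 is the middle atom and bears the formal positive charge. N1 is the bare end of the chain and bears the formal negative charge. As drawn, N8-N2 and N2-N1 are both double bonds. The alkyne is `CO[C:9]#[CH:4]`, whose triple bond C9-C4 has two unlike ends. C9 carries the methoxy group, attached through oxygen, and C4 carries one hydrogen. The labels pair these ends: the silylated nitrogen N8 bonds to the methoxy-bearing carbon C9, and the bare nitrogen N1 bonds to the hydrogen-bearing carbon C4. At the saddle point the reacting atoms N8, N2, N1, C4 and C9 form a ring of five atoms. The product is `CO[c:9]1[n:8]([Si](C)(C)C)[n:2][n:1][cH:4]1`. What is new in it is a five-membered ring of three nitrogens and two carbons, closed by N8-C9 and N1-C4, in which N8 bears the trimethylsilyl group, C9 the methoxy group and C4 its hydrogen, while N2 and N1 bear no substituent. The formal charges of the azide are gone.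

Electronic energies in the gas phase, barriers from the separated molecules; both levels on geometries from B3LYP-D3(BJ)/def2-SVP. This step's barrier reads 15.0 kcal/mol at B3LYP-D3(BJ)/def2-SVP and 20.3 kcal/mol at ωB97M-V/def2-TZVP, a move by +5.3 kcal/mol. The class's own record, 131 steps computed alike: a median move of +5.8 kcal/mol, eight of ten from +5.1 kcal/mol to +6.7 kcal/mol: this step lies inside that span. A next step of this class computed alike: its barrier at B3LYP-D3(BJ)/def2-SVP plus the class's median, give or take 0.9 kcal/mol, is what to expect at ωB97M-V/def2-TZVP: it held in eight of ten or more of these steps. For this step the sum is 20.8 kcal/mol and the barrier at ωB97M-V/def2-TZVP 20.3 kcal/mol: 0.5 kcal/mol apart, within the allowance; taken as it is, the barrier at B3LYP-D3(BJ)/def2-SVP misses that at ωB97M-V/def2-TZVP by 5.3 kcal/mol; this step is one of the 131 steps counted.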